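Question: which bonds change in `[N-:3]=[N+:2]=[O:9].COC(=O)c1ccc([C:4]#[C:6]C)cc1>>COC(=O)c1ccc(-[c:4]2[o:9][n:2][n:3][c:6]2C)cc1`, and how is the barrier of this step to be read?

The ring in which the bonds change is the ring of five reacting atoms at the saddle point: O9, N2, N3, C6 and C4. As drawn, from left to right, this step is a 1,3-dipolar cycloaddition of nitrous oxide to an alkyne.

Nitrous oxide, `[N-:3]=[N+:2]=[O:9]`, is an open chain of three atoms, with N2 in the middle between N3 and O9. It is drawn with two double bonds, a formal negative charge on the terminal N3 and a formal positive charge on N2; the terminal O9 bears no substituent. The alkyne, `C[C:6]#[C:4]c1ccc(C(=O)OC)cc1`, is a methyl benzoate with a propynyl group para to the ester group. Its triple bond joins C4 to C6: C4 bears the benzene ring and C6 bears a methyl group. The two ends of the chain bond to the two ends of the triple bond. O9-C4 forms, between the oxygen end and the carbon that bears the benzene ring. N3-C6 forms, between the nitrogen end and the carbon that bears the methyl group. O9-N2 drops to a single bond, and C4-C6 drops to a double bond. The product, `COC(=O)c1ccc(-[c:4]2[o:9][n:2][n:3][c:6]2C)cc1`, holds a new five-membered ring with two carbon atoms, two nitrogen atoms and one oxygen atom, and it is drawn without formal charges; C4 now bears O9 and the benzene ring, and C6 bears N3 and the methyl group.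

Harmonic frequencies, geometries and energies all come from B3LYP-D3(BJ)/def2-SVP, gas phase; both barriers are heights above the separated molecules; throughout this class two molecules meet at the saddle point. At absolute zero the vibrations still hold energy, the zero-point energy; its change up to the saddle point corrects the electronic barrier. This step's correction, +0.6 kcal/mol, is the barrier with zero-point energy, 25.4 kcal/mol, less the electronic barrier, 24.8 kcal/mol. With 119 of the class's steps counted the median correction is +0.6 kcal/mol; four in five range from +0.5 kcal/mol to +0.7 kcal/mol; the step told here lies inside that range. Expect a further step's barrier with zero-point energy to be its electronic barrier plus 0.6 kcal/mol, with a margin of 0.1 kcal/mol, as in at least four of five counted steps of the class. Here: 24.8 kcal/mol plus 0.6 kcal/mol makes 25.4 kcal/mol, against 25.4 kcal/mol computed: 0.0 kcal/mol apart, inside the margin.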